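`C[C@H:7]([CH:4]=[O:5])[CH2:3][OH:1]`

How high is the barrier for making O5-H1 while breaking O1-H1 and C7-C3 in `C[C@H:7]([CH:4]=[O:5])[CH2:3][OH:1]>>C/[CH:7]=[CH:4]/[OH:5].[O:1]=[CH2:3]`, and what do I allow for on a next step of this class?

The class of this step gathers steps that start from one molecule, drawn from two public data sets and recomputed alike, in each of which, as here, a hydrogen-oxygen bond forms, a carbon-carbon bond breaks, a hydrogen-oxygen bond breaks, a carbon-carbon single bond becomes a double bond, a carbon-oxygen single bond becomes a double bond and a carbon-oxygen double bond becomes a single bond. In the steps of one class the same bonds change and the same ones share an atom; the members have at most 10 non-hydrogen atoms.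

Let us read the drawing together. The reactant, `C[C@H:7]([CH:4]=[O:5])[CH2:3][OH:1]`, is an aldehyde that carries a hydroxyl group, with a stereocentre at C7. C7 bears a methyl group, one hydrogen, the aldehyde carbon C4 and the methylene carbon C3. C4 bears one hydrogen and is double-bonded to O5. C3 bears two hydrogens and the hydroxyl oxygen O1, which holds H1. H1 changes partner: O1-H1 breaks and O5-H1 forms. C7-C3 breaks, and the carbon chain comes apart there. C3-O1 rises to a double bond. C7-C4 rises to a double bond, and C4-O5 drops to a single bond. The products are formaldehyde, `[CH2:3]=[O:1]`, and the enol `C/[CH:7]=[CH:4]/[OH:5]`, drawn trans, in which C4 bears the new hydroxyl group. At the saddle point the reacting atoms O1, H1, O5, C4, C7 and C3 form a ring of six atoms.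

Counted from the minimum at the reactant end of the path: electronic energies, gas phase, geometries from B3LYP-D3(BJ)/def2-SVP throughout. This step's barrier is 37.5 kcal/mol at M06-2X/def2-TZVP and 39.2 kcal/mol at ωB97M-V/def2-TZVP: it moves by +1.7 kcal/mol. The class's own record, 36 steps computed alike: a median move of +1.7 kcal/mol, eight of ten from +0.9 kcal/mol to +2.2 kcal/mol: this step lies inside that span. What to allow for on a next step of this class computed alike: 0.8 kcal/mol around the barrier at M06-2X/def2-TZVP with the class's median added, as in eight of ten or more of these steps. If nothing is added, this step's barrier at M06-2X/def2-TZVP is 1.7 kcal/mol off the one at ωB97M-V/def2-TZVP; adding the median gives 39.2 kcal/mol and leaves 0.0 kcal/mol: within the allowance. This step belongs to the 36 steps counted.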